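`CCC(=O)C[C@@:6]1([Cl:5])[N:2]=[N:1]1`

Two groups sit on the reacting carbon C6 of the reactant: the chlorine atom Cl5, bonded directly to it, and a methylene group, whose other neighbour is a carbonyl carbon. That carbonyl carbon bears its oxygen by a double bond and also carries an ethyl group. The carbonyl group thus stands on no reacting atom; it is one carbon away from C6, with the methylene group between the two. The remaining two bonds of C6 go to the nitrogen atoms N1 and N2. Each of these nitrogen atoms is bonded to C6 and to the other nitrogen and to nothing else, and the bond between them is drawn double. With its atoms labelled, the reaction is `CCC(=O)C[C@@:6]1([Cl:5])[N:2]=[N:1]1>>CCC(=O)C[C:6][Cl:5].[N:2]#[N:1]`. The step drawn here, read from left to right, is a loss of dinitrogen from a diazirine to a carbene.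

The reactant, `CCC(=O)C[C:6]1([Cl:5])[N:2]=[N:1]1`, is one molecule with no formal charge on any atom, and the products, `CCC(=O)C[C:6][Cl:5]` and `[N:2]#[N:1]`, are two such molecules. The ring of the diazirine has three members, one carbon and two nitrogen atoms. In this step the bond C6-N2 breaks and the bond C6-N1 breaks. Once both are gone the ring is open, and the two nitrogen atoms leave as one molecule of dinitrogen. The bond N2-N1 rises to a triple bond in that molecule. As drawn, no new bond forms between atoms that are apart in the reactant. Of the four bonds that C6 has in the reactant, two are lost and two remain. The chlorine atom Cl5 stays on C6, and so does the methylene group, so the carbene carbon keeps both of the groups that the ring carbon bore. It ends with these two neighbours and carries no hydrogen. The bond C6-Cl5 is drawn single on both sides of the arrow. No bond of the carbonyl group or of the ethyl group changes as drawn, and the same carbon chain runs through the reactant and the carbene.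

At B3LYP-D3(BJ)/def2-SVP in the gas phase: electronic energies, counted from the minimum at the reactant end of the path; a bond's progress is the share made of its change in Wiberg bond order between the path's two ends. 35.6 kcal/mol up to the saddle point, +11.8 kcal/mol from end to end of the path. At the saddle point C6-N2 measures 2.07 Å (bond order 0.50) and C6-N1 measures 1.77 Å (bond order 0.62). 42%: so far, on the mean, the two breaking bonds have come at the saddle point; over 54 steps of the class, computed alike, the median is 37%, and the middle eight tenths run from 31% to 42%: this step lies at the upper edge of that span, within a point of its end. Cut in two at their median reaction energy, +2.2 kcal/mol, these steps part so: the half with the lower reaction energies has its saddle points at a median of 35%, the other half at 41%: in this class the bonds have come less far at the saddle points of the steps with the lower reaction energies; this step is of the half with the higher reaction energies. Three classes computed alike, in the order of their median reaction energies, each with that median and with the median of how far the bonds have come at its saddle points: 66 steps of the kind a 1,5-electrocyclisation of a C-vinyl nitrile ylide: -42.9 kcal/mol, 25%; 56 steps of the kind a 1,3-dipolar cycloaddition of a nitrile sulfide to a carbonyl group: -23.5 kcal/mol, 32%; this step's own class, 54 steps: +2.2 kcal/mol, 37%. Eight of ten or more of the steps of this step's class keep within 6 points of its median; allow for as much on a next step of the class; less far the lower that next step's reaction energy. At the more reliable ωB97M-V/def2-TZVP the median reaction energy for this step's class would be about -3 kcal/mol in place of +2.2 kcal/mol, so over half of the steps counted for it are downhill, not uphill. At ωB97M-V/def2-TZVP the median reaction energy for the 1,5-electrocyclisation of a C-vinyl nitrile ylide would be about -51 kcal/mol in place of -42.9 kcal/mol. At ωB97M-V/def2-TZVP the median reaction energy for the 1,3-dipolar cycloaddition of a nitrile sulfide to a carbonyl group would be about -36 kcal/mol in place of -23.5 kcal/mol.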